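The formyl member is `C[N-:3][N+:2]#[C:1]C(F)(F)F.O=C[CH:6]=[CH2:7]>>C[N:3]1[N:2]=[C:1](C(F)(F)F)[CH2:7][C@@H:6]1C=O`, and the methyl member is `C[N-:3][N+:2]#[C:1]C(F)(F)F.C[CH:6]=[CH2:7]>>C[N:3]1[N:2]=[C:1](C(F)(F)F)[CH2:7][C@@H:6]1C`.

One class holds both reactions shown: taken from left to right as drawn, either one is a 1,3-dipolar cycloaddition of a nitrile imine to an alkene.

One group is exchanged between the two reactions: the formyl member carries a formyl group on C6 where the methyl member carries a methyl group. Each left-hand side holds two separate molecules. One of them is common to both members: a chain of N3, N2 and C1, with a methyl group on N3, a trifluoromethyl group on C1, a formal negative charge on N3 and a formal positive charge on N2. The other is the alkene, with C6 double-bonded to the methylene end C7. Each right-hand side is one molecule without formal charges, built around a ring of five atoms: N3, N2, C1, C7 and C6. Two bonds are new on the right, C1-C7 and N3-C6. No bond is gone altogether: C7-C6 drops to a single bond, and C1-N2, triple on the left, stands as a double bond on the right. The exchanged group sits directly on C6, an atom whose bonds change, on both sides. On the left, it is attached to a carbon of the double bond. On the right, it is attached to the ring carbon bonded to N3 and C7.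

Neither the kind of energy nor the medium changes: each number is an electronic reaction energy in the gas phase; either member's reaction energy is a difference between the separate, relaxed molecules of the two sides: right-hand side less left-hand side; the same structures, those optimised at B3LYP-D3(BJ)/def2-SVP, are used at both levels; lower means more negative or less positive, and a lower member is named only where the two differ by more than 1.0 kcal/mol.

The formyl member's reaction energy at B3LYP-D3(BJ)/def2-SVP amounts to -66.3 kcal/mol, the methyl member's to -71.5 kcal/mol: the methyl member is lower in reaction energy by 5.2 kcal/mol.

The formyl member has a reaction energy of -71.3 kcal/mol at ωB97M-V/def2-TZVP, the methyl member one of -75.7 kcal/mol: a difference of 4.4 kcal/mol, and the methyl member lies lower.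

On paper, the methyl member's reaction forwards and the formyl member's backwards add up to an exchange, whose energy is the methyl member's reaction energy less the formyl member's.

As the level changes, the formyl member's reaction energy shifts by -5.0 kcal/mol, the methyl member's by -4.2 kcal/mol; the difference between the two changes by 0.8 kcal/mol, from -5.2 kcal/mol to -4.4 kcal/mol.

For this class the count runs over 178 pairs, which draw on 213 reactions: a pair's difference changes by a median of 0.6 kcal/mol, against 5.2 kcal/mol for a reaction energy alone, both as sizes; in eight pairs out of ten the change is 1.0 kcal/mol or less; a lower member is named at B3LYP-D3(BJ)/def2-SVP in 123 pairs; at ωB97M-V/def2-TZVP that member stays lower in 103, gives way in 3, and the call is too close in 17; the pairs counted for the class include this pair.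

On a further pair from this class, take the difference as it stands at B3LYP-D3(BJ)/def2-SVP and use that value at ωB97M-V/def2-TZVP: eight pairs out of ten stay within 1.0 kcal/mol; of the 123 ranked pairs the ranking survives in 103; one reaction energy alone shifts by 5.2 kcal/mol in the median, at least double the 0.6 kcal/mol of a difference; whether either level is right in itself, these counts do not say.

The rule, applied to this pair, misses by 0.8 kcal/mol, within the 1.0 kcal/mol allowed; at B3LYP-D3(BJ)/def2-SVP as at ωB97M-V/def2-TZVP, the lower reaction energy belongs to the methyl member.

How often such an estimate holds was counted on some computed cases of the class; for further cases it may hold less often.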